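Start with what you can read off `c1coc([S@@:3]([S:8][CH3:2])=[O:5])n1>>[CH2:2]=[S:8].c1coc([S:3][OH:5])n1`: which groups sit on the reacting atoms? On the left, C2 is a methyl carbon on S8, and S8 is bonded to S3. S3 is double-bonded to O5 and carries an oxazole ring through the ring carbon between oxygen and nitrogen. The step drawn here, read from left to right, is a syn elimination of a thiosulfinate over five centres, giving a thiocarbonyl compound and a sulfenic acid. Where does H2 end up? It passes from C2 to O5: the H2-O5 bond forms and H2-C2 breaks. And the sulfur-sulfur link? S8-S3 breaks. C2-S8 rises to a double bond, giving thioformaldehyde, with two hydrogens on C2. S3-O5 drops to a single bond, and you have the sulfenic acid, with S3 between the oxazole ring and O5, and the former H2 on O5. S3 is drawn with a defined configuration on the left; in the product it has two neighbours. No structure was relaxed in a solvent model: each such model acts on the gas-phase geometries as they are; all barriers rest on electronic energies from B3LYP-D3(BJ)/def2-SVP; barriers are heights above the reactant at its lowest located minimum. The barrier of this step is 15.9 kcal/mol in the gas phase, 17.4 kcal/mol in a conductor-like polarizable continuum model of acetonitrile, and the shift is +1.5 kcal/mol. Looking at all 89 counted steps of this class, eight of ten shifts lie from +0.1 kcal/mol to +1.5 kcal/mol, around a median of +0.9 kcal/mol; this step is one of the counted; it lies at the upper edge of that span. Where a further step of this class comes in, the estimate of the barrier in the conductor-like model of acetonitrile is the value in the gas phase plus 0.9 kcal/mol, the margin being 0.8 kcal/mol, the span's greatest distance from the median; that margin is on the change of medium alone; with 0.8 kcal/mol of margin on 0.9 kcal/mol, eight cases of ten share the sign of the shift, while its size runs from +0.1 kcal/mol to +1.5 kcal/mol. Taking this step as the case, 15.9 kcal/mol plus 0.9 kcal/mol is 16.8 kcal/mol, while the conductor-like model of acetonitrile gives 17.4 kcal/mol, so that 0.6 kcal/mol lies between the two, inside the margin; without the 0.9 kcal/mol of the rule the gap is 1.5 kcal/mol. The def2-SVP basis is too small for the bonds of oxidised sulfur. This step's gas-phase barrier is better taken from ωB97M-V/def2-TZVP, which on the same geometries gives 27.7 kcal/mol.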